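What sits on the reacting atoms of `COC(=O)[C:6]1=[C:3](C)[CH2:5][S@:4](=O)[O:2][CH2:7]1`? The ring holds six atoms. C6 carries the ester group, C3 carries a methyl group, and the ring double bond joins these two atoms. C5 is a methylene between C3 and S4, C7 is a methylene between C6 and O2, and S4 bears a second oxygen outside the ring. The step as drawn is `COC(=O)[C:6]1=[C:3](C)[CH2:5][S@:4](=O)[O:2][CH2:7]1>>COC(=O)[C:6]([C:3](C)=[CH2:5])=[CH2:7].O=[S:4]=[O:2]`. The step drawn here, read from left to right, is a retro-hetero-Diels-Alder loss of sulfur dioxide from a sultine to a diene. Which bonds must change? C5-S4 and C7-O2 break, C3-C6 drops to a single bond, and C5-C3, C6-C7 and S4-O2 rise to double bonds.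

How hard should that be? The forecaster reasoned that the bonds to sulfur in this ring were long and weak. It judged that the ester group on C6 would stabilise both ends of the path and the saddle point alike. The forecaster concluded that the ring should open easily compared with an all-carbon ring. And what of the balance between the two sides? The forecaster reasoned that the two new carbon-carbon pi bonds and the strong sulfur-oxygen bonding in free sulfur dioxide would repay the two lost sigma bonds only in part. It expected the loss of sulfur dioxide to cost energy, with the conjugated ester diene helping to hold the cost down.

Before any height is quoted, the terms need fixing: energies are given in electronic energy at ωB97M-V/def2-TZVP//B3LYP-D3(BJ)/def2-SVP in the gas phase and a barrier is counted from the reactant at its lowest located minimum, unless something else is named. The exo saddle point, a ring of six reacting atoms, carries a barrier that comes to 24.1 kcal/mol above the reactant at its lowest located minimum, in electronic energy at ωB97M-V/def2-TZVP//B3LYP-D3(BJ)/def2-SVP in the gas phase. The blind forecast of 23.0 kcal/mol for the barrier in electronic energy above the reactant at its lowest located minimum at ωB97M-V/def2-TZVP//B3LYP-D3(BJ)/def2-SVP in the gas phase was 1.1 kcal/mol too low, which counts as a hit.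

Is a bare electronic height enough, though? With zero-point energy, the calculation has a barrier that comes to 22.5 kcal/mol above the reactant at its lowest located minimum, in electronic energy with zero-point energy at ωB97M-V/def2-TZVP//B3LYP-D3(BJ)/def2-SVP in the gas phase. The enthalpy of activation is the heat content of the transition state minus that of the reactant at constant pressure. For this kind of energy, the climb is a barrier that comes to 22.5 kcal/mol above the reactant at its lowest located minimum, in enthalpy at ωB97M-V/def2-TZVP//B3LYP-D3(BJ)/def2-SVP in the gas phase. Free energy comes next, and the harmonic treatment brings a barrier that comes to 22.6 kcal/mol above the reactant at its lowest located minimum, in free energy (harmonic, 1 atm) at ωB97M-V/def2-TZVP//B3LYP-D3(BJ)/def2-SVP in the gas phase. As a shift, going from electronic energy to free energy (harmonic, 1 atm) at B3LYP-D3(BJ)/def2-SVP in the gas phase lowers the barrier, counted from the reactant at its lowest located minimum, by 1.5 kcal/mol. What does the standard state do? Here the saddle point has a barrier that comes to 22.6 kcal/mol above the reactant at its lowest located minimum, in free energy (harmonic, 1 M) at ωB97M-V/def2-TZVP//B3LYP-D3(BJ)/def2-SVP in the gas phase. And the low modes? Their treatment yields a barrier that comes to 22.5 kcal/mol above the reactant at its lowest located minimum, in free energy (low modes after Grimme, 1 atm) at ωB97M-V/def2-TZVP//B3LYP-D3(BJ)/def2-SVP in the gas phase. With the same treatment at the other standard state, the answer is a barrier that comes to 22.5 kcal/mol above the reactant at its lowest located minimum, in free energy (low modes after Grimme, 1 M) at ωB97M-V/def2-TZVP//B3LYP-D3(BJ)/def2-SVP in the gas phase.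

From where is the count made? The minimum at the reactant end of the path is a starting point of its own, and from it the calculation reports a barrier that comes to 24.1 kcal/mol above the minimum at the reactant end of the path, in electronic energy at ωB97M-V/def2-TZVP//B3LYP-D3(BJ)/def2-SVP in the gas phase.

Where does the step lead? The path ends with a 5.1 kcal/mol reaction energy between the minima at the two ends of the path, in electronic energy at ωB97M-V/def2-TZVP//B3LYP-D3(BJ)/def2-SVP in the gas phase. The geometry method has a 7.9 kcal/mol reaction energy between the minima at the two ends of the path, in electronic energy at B3LYP-D3(BJ)/def2-SVP in the gas phase. Next comes a 10.6 kcal/mol reaction energy between the separate, relaxed molecules of the two sides, in electronic energy at ωB97M-V/def2-TZVP//B3LYP-D3(BJ)/def2-SVP in the gas phase. The blind forecast of 9.0 kcal/mol for the reaction energy in electronic energy between the separate, relaxed molecules of the two sides at ωB97M-V/def2-TZVP//B3LYP-D3(BJ)/def2-SVP in the gas phase was 1.6 kcal/mol too low, which counts as a hit.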